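`N#CC/[CH:4]=[CH:7]/[CH2:1][B:9](Cl)Cl>>N#CC[C@H:4]([CH:7]=[CH2:1])[B:9](Cl)Cl`

`Cl[B:9](Cl)[CH2:1]/[CH:7]=[CH:4]/Oc1ccccc1>>Cl[B:9](Cl)[C@@H:4](Oc1ccccc1)[CH:7]=[CH2:1]`

One class holds both reactions shown: taken from left to right as drawn, either one is a 1,3-borotropic shift of an allylboron compound.

Common to both: a three-carbon chain C1, C7, C4, and a boron atom B9 carrying two chlorines. In the cyanomethyl member and the phenoxy member alike, the left-hand side has B9 on the methylene end C1 and a double bond between C7 and C4. The right-hand side is an isomer of it, with C1 now a terminal methylene carbon and C4 a stereocentre bearing B9. Bond changes, once for both: B9-C4 forms and B9-C1 breaks; C1-C7 rises to a double bond, and C7-C4 drops to a single bond. The one group that differs is the substituent on C4. In the cyanomethyl member it is a cyanomethyl group, attached to C4 through its methylene carbon; in the phenoxy member it is a phenoxy group, attached to C4 through its oxygen. Note where it sits: directly on C4, an atom whose bonds change, on both sides. On the left-hand side, that puts it at the end of the chain away from B9; on the right-hand side, it shares C4 with B9.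

At neither level is a structure relaxed again: reactants and products stand as optimised at B3LYP-D3(BJ)/def2-SVP; the four reaction energies are electronic energies, computed for the gas phase; lower means more negative or less positive, and a lower member is named only where the two differ by more than 1.0 kcal/mol; a reaction energy is, for both members, the difference between the reactant and the product, each at its lowest located minimum, left-hand side subtracted from right-hand side.

The reaction energies at M06-2X/def2-TZVP are 2.2 kcal/mol (the cyanomethyl member) and 5.4 kcal/mol (the phenoxy member); the two differ by 3.2 kcal/mol, with the cyanomethyl member the lower.

For the reaction energy at ωB97M-V/def2-TZVP the calculation returns 2.2 kcal/mol for the cyanomethyl member and 4.9 kcal/mol for the phenoxy member, so that the cyanomethyl member lies 2.7 kcal/mol lower.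

Subtracting the cyanomethyl member's reaction energy from the phenoxy member's gives the energy of a formal exchange: the phenoxy member's reaction forwards, the cyanomethyl member's backwards.

The cyanomethyl member's reaction energy shifts by 0.0 kcal/mol between M06-2X/def2-TZVP and ωB97M-V/def2-TZVP; the phenoxy member's shifts by -0.5 kcal/mol; the difference was +3.2 kcal/mol and becomes +2.7 kcal/mol: a change of 0.5 kcal/mol.

From 95 reactions of this class 130 pairs were formed and counted: 0.6 kcal/mol is the median size of a difference's change, 0.4 kcal/mol that of a reaction energy's shift; in eight pairs out of ten the change is 1.0 kcal/mol or less; 99 pairs can be ranked at M06-2X/def2-TZVP, and at ωB97M-V/def2-TZVP the ranking is unchanged in 95, reversed in none and lost, as too close, in 4; this pair is one of the pairs counted for the class.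

For a pair of the class that was not counted, take the difference at ωB97M-V/def2-TZVP to be its value at M06-2X/def2-TZVP: within 1.0 kcal/mol of that value eight times out of ten; in 95 of the 99 ranked pairs the lower member stays the same; in this class one reaction energy alone shifts no more than a difference changes: 0.4 kcal/mol against 0.6 kcal/mol in the median; the accuracy of either level is not what these counts test.

The rule, applied to this pair, misses by 0.5 kcal/mol, within the 1.0 kcal/mol allowed; and the cyanomethyl member keeps the lower reaction energy from M06-2X/def2-TZVP to ωB97M-V/def2-TZVP.

How often such an estimate holds was counted on some computed cases of the class; for further cases it may hold less often.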